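I begin with what the forecaster had in front of it. It could see the two structures, the bonds that change, the level and the medium. It could see no number of the calculation. I start from the same place and read the drawing.

Here is the step: `CO[C@H:1]1[CH:5]=[C:9](C=O)[C:2]1=O>>CO/[CH:1]=[CH:5]\[C:9](C=O)=[C:2]=O`.

As drawn, from left to right, this step is an electrocyclic ring opening of a cyclobutenone to a vinylketene.

I go through the reactant atom by atom. The ring has four members: C1, C5, C9 and C2. C1 is a saturated carbon and bears the methoxy group. C5 carries one hydrogen and is double-bonded to C9. C9 bears the formyl group. C2 is the ketone carbon of the ring, joined to C1 and to C9.

Now the product. C2-C1 breaks. The ring is gone. C5-C1 rises to a double bond. C9-C5 drops to a single bond. C2-C9 rises to a double bond. C2 ends up as the central carbon of the ketene. The methoxy group stays on C1, and the formyl group stays on C9.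

Now I follow the forecaster. The forecaster reasoned that opening the four-membered ring should release energy. It reasoned, mistakenly, that forming the cumulated ketene should release energy as well, when a ketene is in itself a high-energy group. The forecaster concluded that the step would be exothermic and that the transition state would be early.

Then the substituents. The forecaster argued that the methoxy group on C1 should lower the barrier as a donor. It thought that partial positive character would develop at C1 as the bond stretched, and that the methoxy group would stabilise it. The forecaster expected the formyl group on C9 to ease the opening further through extended conjugation. The forecaster guessed a figure for the barrier on that reasoning.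

Then the breaking bond. The forecaster assumed a usual stretch for C2-C1 at the transition state and reasoned that an early saddle point should keep it at the lower end of that range. It guessed a figure for that length too.

Now I turn to the calculation. In the calculation, the path runs in one stage.

I ask how far C2-C1 has stretched. The optimised structures have C2-C1 at 1.58 Å at the reactant end of the path and C2-C1 at 2.06 Å at the transition state. The forecast of 2.05 Å for C2-C1 came out 0.01 Å too short, which counts as a hit.

Length alone covers one bond, and four bonds change. By bond order is meant the Wiberg bond order in the IAO basis, by charge the IAO charge, at B3LYP-D3(BJ)/def2-SVP. The transition state carries a bond order of 0.44 for C2-C1 at the transition state, a bond order of 1.23 for C2-C9 and a bond order of 1.28 for C5-C1. The fourth changing bond shows a bond order of 1.39 for C9-C5. C2-C1 has made 52% of its change in bond order. The blind forecast that the transition state would be early does not hold: the saddle point is central.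

Now the energies. Energies are given in electronic energy at ωB97M-V/def2-TZVP//B3LYP-D3(BJ)/def2-SVP in the gas phase, unless something else is named, and a barrier is counted from the minimum at the reactant end of the path. The step as a whole has a reaction energy of -14.9 kcal/mol in electronic energy between the minima at the two ends of the path at ωB97M-V/def2-TZVP//B3LYP-D3(BJ)/def2-SVP in the gas phase.

Next, the surrounding medium. Going from the gas phase to the SMD (solvation model based on density) continuum model of acetonitrile at B3LYP-D3(BJ)/def2-SVP, in electronic energy, moves the barrier, counted from the reactant at its lowest located minimum, by 0.5 kcal/mol, which counts as about the same. Going from the gas phase to the SMD (solvation model based on density) continuum model of toluene at B3LYP-D3(BJ)/def2-SVP, in electronic energy, moves the barrier, counted from the reactant at its lowest located minimum, by 0.7 kcal/mol, which counts as about the same.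

How high is the climb itself? With the saddle point and the minima on both sides kept as optimised at B3LYP-D3(BJ)/def2-SVP, the barrier in electronic energy above the minimum at the reactant end of the path in the gas phase comes to 27.8 kcal/mol at B3LYP-D3(BJ)/def2-SVP, 27.1 kcal/mol at B3LYP-D3(BJ)/def2-TZVP, 31.2 kcal/mol at M06-2X/def2-TZVP, 29.6 kcal/mol at PBE0-D3(BJ)/def2-TZVP and 32.2 kcal/mol at ωB97M-V/def2-TZVP. The blind forecast of 24.0 kcal/mol for the barrier in electronic energy above the minimum at the reactant end of the path at ωB97M-V/def2-TZVP//B3LYP-D3(BJ)/def2-SVP in the gas phase came out 8.2 kcal/mol too low.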